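The bonds to be made and broken can be read from the labels of the drawn reaction, `c1c2[n+]([O-])cc([n+](c2cc([c:3]1[Cl:2])OC)[O-])C#N.[c:1]1(ccccc1)[O-:4]>>C(#N)c1[n+]([O-])c2cc(OC)[c:3]([O:4][c:1]3ccccc3)cc2[n+]([O-])c1.[Cl-:2]`: C3-O4 forms and C3-Cl2 breaks. The step is an attack of an anion at a halogen-bearing aromatic carbon. The substrate `[Cl:2][c:3]1c(cc2[n+](c(C#N)c[n+]([O-])c2c1)[O-])OC` is built from two fused six-membered rings. In the ring that holds C3, one neighbour of C3 bears a methoxy group and the other bears a hydrogen. The second ring holds two nitrogens, each with a formal positive charge and a bonded oxygen with a formal negative charge, and the carbon next to one of these nitrogens bears a cyano group. The phenoxide `c1cc[c:1]([O-:4])cc1` brings O4, which carries a formal negative charge and is bonded to C1 of its ring. In the product `[O-][n+]1c(c[n+]([O-])c2c1cc([c:3]([O:4][c:1]1ccccc1)c2)OC)C#N`, C3 bears O4, and Cl2 is present as the chloride anion `[Cl-]`.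

A single case offers no comparison, and the roles of the methoxy group and the cyano group stay outside what this discussion can settle. Three questions remain open. What do the forming and breaking bonds look like at the saddle point? Which partner gives electrons? How large is the barrier?

The computed saddle point has 1.87 Å for C3-O4 and 1.76 Å for C3-Cl2 in the transition structure. For the bond that breaks, the reference is a C3-Cl2 distance of 1.73 Å at the start of the path; for the bond that forms, it is a C3-O4 distance of 1.37 Å at the product end of the path. What do the bond orders add for the same structure? In what comes next, GFN2-xTB provided charges and Wiberg bond orders. The saddle point carries a bond order of 0.42 for C3-O4 at the transition state and a bond order of 0.96 for C3-Cl2. O4 is drawn with a single bond to C1 on both sides of the reaction, and that bond comes with a bond order of 1.21 for C1-O4.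

Which way has charge moved between the partners? The phenoxide has given up charge at the transition state, and the substrate has taken up charge at the saddle point.

Behind both geometries and energies stands OrbMol v2 (a neural network potential). Energies come next, and gas-phase electronic energy is meant, measured from the complex of the two partners, save where noted. How high is the saddle point? The calculation gives a 14.5 kcal/mol barrier. And the two sides of the reaction? For these, the computed result is a reaction energy that comes to -13.0 kcal/mol from the first minimum to the last, with the products still together as one complex. The path was traced from one initial conformer. The potential imitates ωB97M-V with def2-TZVPD. The energy of the saddle point was lowered by three tenths of a kcal/mol, a shift fitted to DFT on like steps.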